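The forecaster could see the structures, the bonds that change, the level and the medium, and it could see no number from the calculation. The step as drawn is `CCC(=O)[C:5]1=[CH:3][CH2:4][C:1](=[O:8])[C@@H:9]1C>>CCC(=O)/[C:5]([CH:3]=[CH2:4])=[CH:9]\C.[C-:1]#[O+:8]`. The step drawn here, read from left to right, is a cheletropic loss of carbon monoxide from a cyclic ketone to a diene.

The left side holds a five-membered ring, which runs through C1, C4, C3, C5 and C9. C1 is the carbonyl carbon, double-bonded to O8 and joined to C4 and C9. C4 is a methylene carbon, and C9 carries a methyl group. C3 and C5 share the ring double bond, and C5 also bears the propanoyl group outside the ring. Two bonds break, C4-C1 and C9-C1, and C1 leaves with O8 as carbon monoxide. C4-C3 rises to a double bond, C5-C9 rises to a double bond, C1-O8 rises to a triple bond, and C3-C5 drops to a single bond. The propanoyl group and the methyl group stay on the open chain.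

The forecaster reasoned that both breaking bonds belonged to one cyclic transition state, so that they should lengthen together. The forecaster reasoned that the methyl group on C9 would stabilise developing electron deficiency and radical character at that carbon, so that C9-C1 should stretch slightly more than C4-C1. Each of the two distances was expected to be that of a carbon-carbon bond partly on its way to cleavage. The forecaster concluded that the ring bonds and the new diene would each stand midway through their change, which would make the transition state central. The forecaster reasoned that the propanoyl group on C5 would lower the barrier somewhat by stabilising the delocalised transition state. The forecaster also reasoned that the loss of two sigma bonds would be only partly repaid by the new pi bonds and the strong carbon-oxygen triple bond.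

The calculation finds a single imaginary frequency of 461i cm-1. Computed along the path, along the path the bonds change in one stage. The optimised structures give C4-C1 at 1.54 Å at the reactant end of the path and C4-C1 at 2.22 Å at the transition state. The forecast of 2.15 Å for C4-C1 is 0.07 Å shorter than the calculated value and counts as a hit. The other ring bond to C1 has C9-C1 at 1.54 Å at the reactant end of the path and C9-C1 at 2.05 Å at the transition state. The forecast of 2.25 Å for C9-C1 is 0.20 Å longer than the calculated value. The forecast that C9-C1 would stretch slightly more than C4-C1 does not hold: C4-C1 is the longer bond at the transition state. The motion that carries the ring apart divides between these two bonds: C4-C1 makes up 46% of the stretching of the two breaking bonds in the imaginary mode, and C9-C1 makes up 54% of the stretching of the two breaking bonds in the imaginary mode.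

Electron counts come next. Charges are IAO charges and bond orders are Wiberg bond orders in the IAO basis, at B3LYP-D3(BJ)/def2-SVP. Carbon C1 carries 0.39 e on C1 at the reactant end of the path and 0.22 e on C1 at the transition state. The two ring bonds to that carbon have a C4-C1 bond order of 0.34 and a C9-C1 bond order of 0.44. Within the carbon chain, the computed structure has a C4-C3 bond order of 1.49, a C5-C9 bond order of 1.30 and a C3-C5 bond order of 1.35. The departing carbonyl unit has a C1-O8 bond order of 2.28. How far have the ring bonds come? Bond by bond, C4-C1 has covered 65% of the way to its product bond order, and C9-C1 has covered 54% of the way to its product bond order. On average the two breaking bonds stand at 59% of their change in bond order. The blind forecast that the transition state would be central holds: the transition state is central.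

The energy of the step remains. Unless something else is named, an energy here is an electronic energy at M06-2X/def2-TZVP on geometries from B3LYP-D3(BJ)/def2-SVP in the gas phase, and a barrier is counted from the reactant at its lowest located minimum. The overall change comes with a 27.6 kcal/mol reaction energy in electronic energy between the separate, relaxed molecules of the two sides at M06-2X/def2-TZVP//B3LYP-D3(BJ)/def2-SVP in the gas phase. The climb to the top of the path comes out as a barrier of 52.4 kcal/mol in electronic energy above the reactant at its lowest located minimum at M06-2X/def2-TZVP//B3LYP-D3(BJ)/def2-SVP in the gas phase. The blind forecast of 44.0 kcal/mol for the barrier in electronic energy above the reactant at its lowest located minimum at M06-2X/def2-TZVP//B3LYP-D3(BJ)/def2-SVP in the gas phase lies 8.4 kcal/mol under the calculated value.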